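Student: How high is the barrier when the isopropenyl carbon moves over to the neighbouring methylene carbon, and what does the saddle point look like?

Let me begin with somebody who saw only the drawn structures. The forecaster thought at once of a carbon group shifting along a short carbon chain. The forecaster reasoned that such a shift should be costly, since the migrating carbon would have to bridge two neighbouring carbons in a tight arrangement with poor overlap. It reasoned further that the formally anionic carbon would push electrons toward the chain and soften that cost. The forecaster also assumed that the change from a charge-separated reactant to a neutral product would supply a driving force, and that the trigonal migrating carbon could use its own pi system to bridge. From all this it guessed a barrier that would be demanding yet passable. For the geometry, the forecaster pictured the migrating carbon placed almost evenly over the bond it crosses, and it expected the breaking bond to be the slightly shorter of the two partial bonds. The forecaster concluded that the transition state would be central.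

Now the structures themselves. The reactant is `C=[C:6](C)[C:1]([C-:9]=[NH2+:4])=[CH2:2]` and the product is `C=[C:6](C)[CH2:2][C:1]#[C:9][NH2:4]`. In the reactant C6, which carries a methyl group and a terminal methylene group, is bonded to C1. C1 is also bonded to the methylene carbon C2 by a drawn double bond and to C9, which bears the formal negative charge and is joined to the positively charged N4. In the product C6 sits on C2. So C2-C6 forms and C6-C1 breaks. At the saddle point C1, C2 and C6 make a three-membered ring, while C9 and N4 lie outside it.

Take the forming bond as the opening question about geometry. The optimised saddle point has C2-C6 at 1.88 Å at the transition state, and the same bond ends as C2-C6 at 1.52 Å at the product end of the path. On that distance, the blind forecast of 2.05 Å for C2-C6 at the transition state is 0.17 Å longer than the calculated value.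

The breaking bond comes next. It starts as C6-C1 at 1.50 Å at the reactant end of the path, and the calculation finds C6-C1 at 1.55 Å at the transition state. The forecast of 1.95 Å for C6-C1 is 0.40 Å longer than the calculated value.

How far has each bond come in electronic terms? A word on definitions is needed here: the bond orders are of Wiberg's kind, in the IAO basis and the charges are IAO charges, at B3LYP-D3(BJ)/def2-SVP. By that count C2-C6 stands at 50% of its change in bond order at the transition state, whereas C6-C1 stands at 21% of its change in bond order. The bonds outside the ring can be read at the same point, with a bond order of 1.58 for C9-C1 and a bond order of 1.51 for N4-C9. On average the two forming and breaking bonds stand at 36% of their change in bond order. As for where the saddle point lies along the path, the blind forecast that the transition state would be central does not hold: this is an early transition state.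

That leaves the energy you asked about. The convention is this: energies are given in electronic energy at ωB97M-V/def2-TZVP//B3LYP-D3(BJ)/def2-SVP in the gas phase, unless something else is named, and a barrier is counted from the minimum at the reactant end of the path. The two ends of the path are separated by a reaction energy of -12.1 kcal/mol in electronic energy between the minima at the two ends of the path at ωB97M-V/def2-TZVP//B3LYP-D3(BJ)/def2-SVP in the gas phase. The climb to the three-membered ring comes out as a barrier of 50.0 kcal/mol in electronic energy above the minimum at the reactant end of the path at ωB97M-V/def2-TZVP//B3LYP-D3(BJ)/def2-SVP in the gas phase. Regarding that height, the blind forecast of 32.0 kcal/mol for the barrier in electronic energy above the minimum at the reactant end of the path at ωB97M-V/def2-TZVP//B3LYP-D3(BJ)/def2-SVP in the gas phase lies 18.0 kcal/mol under the calculated value.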